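`COC/[CH:9]=[CH:1]/[CH2:6][O:4][C:7](C)=[CH2:5]`

C5-C9 forms and O4-C6 breaks in this step, while C7-O4 rises to a double bond, C6-C1 rises to a double bond, C5-C7 drops to a single bond and C1-C9 drops to a single bond. The whole reaction is written `COC/[CH:9]=[CH:1]/[CH2:6][O:4][C:7](C)=[CH2:5]>>COC[C@@H:9]([CH2:5][C:7](C)=[O:4])[CH:1]=[CH2:6]`. The reactant `C=C(C)OC/C=C/COC` is an open-chain ether, and its labelled form `COC/[CH:9]=[CH:1]/[CH2:6][O:4][C:7](C)=[CH2:5]` shows how the six reacting atoms are strung together. Read along the chain, they run C5, C7, O4, C6, C1, C9. C5 is a terminal methylene carbon, doubly bonded to C7. C7 carries a methyl group and is bonded to the ether oxygen O4. On its other side O4 is bonded to C6, a methylene carbon. C6 is attached to C1, and C1 and C9 are the two carbons of an internal double bond, drawn trans, each with one hydrogen. C9 carries the methoxymethyl group, whose oxygen takes no part in the bond changes. The six reacting atoms form a ring at the transition state, and that ring has a boat shape. The product `C=C[C@@H](COC)CC(C)=O`, labelled `COC[C@@H:9]([CH2:5][C:7](C)=[O:4])[CH:1]=[CH2:6]`, is again open-chain: a methyl ketone that also holds a terminal alkene. The methyl group stays on C7, which is now the carbonyl carbon, with O4 as its oxygen. C5 is now a methylene carbon between C7 and C9. The methoxymethyl group stays on C9, which now bears one hydrogen, that group, C5 and C1, and is a stereocentre, drawn with one defined configuration. C1 and C6 make up the vinyl group on C9, with C6 as its terminal methylene carbon.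

As drawn, this reaction is a Claisen-type [3,3]-sigmatropic rearrangement of an allyl vinyl or allyl aryl ether, sulfide or amine; a card of that class is counted over 42 such reactions that we have computed ourselves, each with a path that joins its two ends; all of them are computed here along the path that passes through a boat-shaped saddle point, start from a 2,6-disubstituted allyl vinyl ether, and vary in the (E) group on the end carbon of the allyl part, with a methyl group on the oxygen-bearing vinyl carbon. A barrier counts from the minimum at the reactant end of the path; all energies are electronic, at ωB97M-V/def2-TZVP//B3LYP-D3(BJ)/def2-SVP in the gas phase. The card's median barrier is 34.9 kcal/mol, and eight of ten of its barriers lie between 33.7 kcal/mol and 35.5 kcal/mol. The card's test on itself: each member is left out in turn and given the median of the others; the mean absolute error is 0.5 kcal/mol, and 98% of the estimates lie within two kcal/mol. The card's estimate for this reaction, made without it, comes to 34.9 kcal/mol. The barrier from the calculation itself is 35.4 kcal/mol. That lies at the upper edge of the span of the card's middle eight tenths. The estimate is 0.5 kcal/mol too low; this miss is about as large as the card's mean error, 0.5 kcal/mol. At the saddle point, for C5-C9 the card's middle eight tenths run from 2.38 Å to 2.45 Å, the card's estimate is 2.42 Å, the calculated length 2.40 Å; for O4-C6 the card's middle eight tenths run from 1.93 Å to 2.02 Å, the card's estimate is 1.97 Å, the calculated length 1.95 Å. The saddle point is central, judged by how far the bond changes have come.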